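What happens between these two molecules, bond by bond?

Start with the groups on the reacting atoms in the reaction as drawn, `[CH:5]#[N+:9][S-:4].CN(c1ccccc1)[C:8]#[N:6]>>CN(c1ccccc1)[c:8]1[s:4][n:9][cH:5][n:6]1`.

As drawn, from left to right, this step is a 1,3-dipolar cycloaddition of a nitrile sulfide to a nitrile.

The nitrile sulfide is a chain of three heavy atoms: C5, N9 and S4. C5 carries one hydrogen and is joined to N9 by a triple bond. N9 stands in the middle and bears the formal positive charge. S4 stands at the other end, is bonded to N9 alone and bears the formal negative charge.

The other molecule holds a cyano group, with C8 joined to N6 by a triple bond. N6 is terminal and carries no substituent. C8 is attached to an amine nitrogen, and that nitrogen carries a methyl group and a phenyl ring. These two groups stand one atom away from the reacting carbon, and none of their bonds changes.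

Now match the ends. The chain offers C5 and S4, and the cyano group offers N6 and C8. Two bonds form: C5-N6 links the hydrogen-bearing carbon of the chain to the cyano nitrogen, and S4-C8 links the sulfur to the cyano carbon. No bond breaks in this step, and the bond between sulfur and nitrogen in the chain stays in place. C5-N9 and N6-C8, each triple in the reactants, are double bonds in a line drawing of the product.

The product is a neutral molecule with a five-membered ring of one sulfur, two nitrogens and two carbons. In that ring C5 bears its hydrogen, C8 bears the amine nitrogen with its methyl and phenyl groups, and the formal charges of the chain are gone.

In this class two molecules meet at the saddle point; level, geometries and harmonic frequencies: B3LYP-D3(BJ)/def2-SVP, gas phase; both barriers count from the separated molecules. Added here is the change in zero-point energy, the energy that a molecule's vibrations keep even at absolute zero. A correction of +1.2 kcal/mol leads from 5.3 kcal/mol in electronic energy to 6.5 kcal/mol with zero-point energy. 30 reactions counted for the class: a median correction of +0.9 kcal/mol, four in five between +0.6 kcal/mol and +1.3 kcal/mol. For a further reaction of the class: its electronic barrier plus 0.9 kcal/mol, margin 0.4 kcal/mol: enough in at least four of five counted reactions. For this reaction the sum is 6.2 kcal/mol, the computed barrier 6.5 kcal/mol: a gap of 0.3 kcal/mol, inside the margin.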